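Start with what sits on the reacting atoms in `C[CH:3]=[N+:1]=[N-:9].C[C:6](Oc1ccccc1)=[CH2:5]>>C[C@H:3]1[N:1]=[N:9][CH2:5][C@@:6]1(C)Oc1ccccc1`. C3 is the carbon end of the diazo unit and carries a methyl group and a hydrogen. N1 is the middle nitrogen, and N9 is the bare nitrogen at the outer end. On the alkene, C6 carries a methyl group and a phenoxy group through its oxygen, while C5 is a plain methylene end. The step drawn here, read from left to right, is a 1,3-dipolar cycloaddition of a diazo compound to an alkene. Partner A is `C[CH:3]=[N+:1]=[N-:9]`, which bears N1, C3 and N9, and partner B is `[CH2:5]=[C:6](C)Oc1ccccc1`, which bears C5 and C6.

Two bonds form, C3-C6 and N9-C5. C3-N1 drops to a single bond, and C6-C5 drops to a single bond. The product is a five-membered ring with two adjacent nitrogens joined by a double bond. C6 ends up bonded to two ring carbons, a methyl group and the phenoxy oxygen.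

The forecaster reasoned that C3-C6 would join two substituted centres. It reasoned that this bond should stay long at the transition state. The bond from N9 to the open methylene C5 should be shorter there and further along. The forecaster argued that the oxygen on the alkene would give a poor electronic match with the diazo compound, and that the new quaternary centre at C6 would push the barrier up as well.

Now the saddle point itself. The optimised structure has C3-C6 at 2.23 Å and N9-C5 at 2.25 Å at the transition state. The forecast of 2.45 Å for C3-C6 turned out 0.22 Å too long. The forecast of 2.20 Å for N9-C5 turned out 0.05 Å too short, which counts as a hit. The finished bonds come to C3-C6 measuring 1.55 Å at the product end of the path and N9-C5 measuring 1.48 Å.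

For how far each bond has come, one convention applies: the bond orders are of Wiberg's kind, in the IAO basis and the charges are IAO charges, at B3LYP-D3(BJ)/def2-SVP. The bond order of C3-C6 at the transition state, 0.35, and that of N9-C5, 0.32, are about the same, and on average the two forming bonds stand at 34% of their change in bond order at the transition state. The blind forecast that N9-C5 would be further along than C3-C6 at the transition state stays open: the calculation does not settle it. On the side of the drawn double bonds, the structure has a bond order of 1.27 for C3-N1 at the transition state and a bond order of 1.54 for C6-C5. The same point carries a synchronicity of 0.94 at the transition state. The transition state is early, and along the path the bonds change in one stage.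

Which partner gives electrons on the way up? Partner A has given up 0.11 e of charge at the transition state, and partner B has taken up 0.11 e of charge at the transition state.

How high is this point? The setting, unless another is named: electronic energy, ωB97M-V/def2-TZVP//B3LYP-D3(BJ)/def2-SVP, the gas phase, with a barrier measured from the separated molecules. The climb comes out as a barrier of 18.6 kcal/mol above the separated molecules, in electronic energy at ωB97M-V/def2-TZVP//B3LYP-D3(BJ)/def2-SVP in the gas phase. The blind forecast of 19.0 kcal/mol for the barrier in electronic energy above the separated molecules at ωB97M-V/def2-TZVP//B3LYP-D3(BJ)/def2-SVP in the gas phase turned out 0.4 kcal/mol too high, which counts as a hit.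

Bending each partner into its shape at the saddle point has a price: the electronic distortion energy of partner B at B3LYP-D3(BJ)/def2-SVP in the gas phase, 12.0 kcal/mol, is smaller than that of partner A, 19.5 kcal/mol. Against that price stands an electronic interaction energy of -17.1 kcal/mol between the two distorted partners at the transition state at B3LYP-D3(BJ)/def2-SVP in the gas phase.

Where does the step end? It closes the ring with a -35.6 kcal/mol reaction energy between the separate, relaxed molecules of the two sides, in electronic energy at ωB97M-V/def2-TZVP//B3LYP-D3(BJ)/def2-SVP in the gas phase.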